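Which hydrogen leaves with the nitro group when this molecule loses nitrous acid: the methine hydrogen of the neighbouring ring, or a methylene hydrogen of the ring that bears the nitro group?

The starting structure is `C1C[C:7]([N+:8](=[O:11])[O-:6])([CH:4]2CCC2)C1`: two four-membered rings joined by one single bond, with the nitro group, N8 with O6 and O11, on C7. C4 is the ring carbon across that link, and it bears H4. The methine hydrogen path is drawn as `C1C[C:7]([N+:8](=[O:11])[O-:6])([CH:4]2CCC2)C1>>[O:11]=[N:8][OH:6].C1C[C:7](=[C:4]2CCC2)C1`. Here O6 takes H4: H4-O6 forms, H4-C4 breaks, C7-N8 breaks, and C4-C7 rises to a double bond.

The methylene hydrogen path is drawn as `C1CC([C:7]2([N+:8](=[O:11])[O-:6])CC[CH2:1]2)C1>>[O:11]=[N:8][OH:6].C1CC([C:7]2=[CH:1]CC2)C1`. In its labels the hydrogen is H1 on C1, a ring carbon bonded to C7 inside the ring that bears the nitro group. H1-O6 forms, H1-C1 breaks, C7-N8 breaks, and C1-C7 rises to a double bond. Both paths give `O=NO`, but the alkenes differ: `C1CC(=C2CCC2)C1` has its double bond joining the two rings, and `C1=C(C2CCC2)CC1` has its double bond inside one ring.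

Three matters stay open. How far have the bonds to the moving hydrogen come at each transition state? How high is each barrier? Can the calculation separate the two paths at all?

The bonds come first, and with them a convention: the bond orders are of Wiberg's kind, in the IAO basis and the charges are IAO charges, at B3LYP-D3(BJ)/def2-SVP. On the methine side, H4-C4 has covered 53% of the way to its product bond order at the transition state of the methine hydrogen path, and H4-O6 has covered 48% of the way to its product bond order. On the methylene side, H1-C1 has covered 57% of the way to its product bond order at the transition state of the methylene hydrogen path, and H1-O6 has covered 52% of the way to its product bond order. The calculation adds that at the transition state of the methylene hydrogen path, H1-C1 and H1-O6 are about equally far along.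

The heights come next, and for these energies are given in electronic energy at ωB97M-V/def2-TZVP//B3LYP-D3(BJ)/def2-SVP in the gas phase and a barrier is counted from the reactant at its lowest located minimum, unless something else is named. The barrier in electronic energy above the reactant at its lowest located minimum at ωB97M-V/def2-TZVP//B3LYP-D3(BJ)/def2-SVP in the gas phase on the methine hydrogen path, 48.9 kcal/mol, and that on the methylene hydrogen path, 49.5 kcal/mol, are about the same. Set side by side, the barrier in electronic energy above the reactant at its lowest located minimum at ωB97M-V/def2-TZVP//B3LYP-D3(BJ)/def2-SVP in the gas phase of the methylene hydrogen path and that of the methine hydrogen path lie 0.6 kcal/mol apart, which counts as about the same. On that gap, the methine hydrogen path and the methylene hydrogen path lie too close to name a winner.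

What, then, sets the two saddle points apart? Their place on the path gives a common answer: the transition state is late in both paths. The nitro end gives another, in that the two paths are about the same in the share of its change in bond order that C7-N8 has made, the charge on C7, the charge on N8 and the charge on O6, all at the transition state. The contrast lies with the carbon that the hydrogen leaves. What charges do these atoms carry? The calculation places 0.28 e on H4 at the transition state of the methine hydrogen path and -0.15 e on C4. Its rival carries 0.28 e on H1 at the transition state of the methylene hydrogen path and -0.30 e on C1.

On the methine side, one further question concerns the carbon-nitrogen bond and its place beside the two bonds to H4. At the transition state of the methine hydrogen path, H4-O6 is less advanced than C7-N8, and C7-N8 is further along than H4-C4 at the transition state of the methine hydrogen path.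

The two alkenes also bring the far ends of the paths into view. The reaction energy in electronic energy between the separate, relaxed molecules of the two sides at ωB97M-V/def2-TZVP//B3LYP-D3(BJ)/def2-SVP in the gas phase on the methine hydrogen path, 24.9 kcal/mol, is lower than that on the methylene hydrogen path, 27.0 kcal/mol.

One more pair of barriers stands beside those already given. The barrier in electronic energy above the reactant at its lowest located minimum at B3LYP-D3(BJ)/def2-SVP in the gas phase on the methine hydrogen path, 45.6 kcal/mol, is lower than that on the methylene hydrogen path, 46.9 kcal/mol.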